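As drawn, the reactant `C[c:9]1[cH:7][cH:8][c:4](N)[nH]1` is a five-membered ring of one nitrogen and four carbons. The two carbons next to the ring nitrogen are C4 and C9. C4 bears an amino group and C9 bears a methyl group. The other two ring carbons, C8 and C7, each carry one hydrogen; C8 is joined to C4 and C7 is joined to C9. In the product `C[C@@:9]12[CH:7]=[CH:8][C@:4]1(N)N2` the same atoms are connected as two fused rings. One new bond, C4-C9, forms, and no bond of the drawing breaks. The ring nitrogen, C4 and C9 then make up a three-membered ring, which shares an edge with a four-membered ring built from the four carbons. In that drawing C4-C8 drops to a single bond, C8-C7 rises to a double bond, and C9-C7 drops to a single bond.

From the structures alone one would expect a costly step. The forecaster reasoned that the delocalization of the starting ring would be given up entirely. It reasoned that the product would pay in addition for two small fused rings. The amino and methyl groups were expected to offer no help. The forecaster concluded that the height of the barrier should correspond to these losses combined. The forecaster argued that a product lying so high should place the transition state close to it, so a late position was expected. The forecaster pictured the motion as a single continuous closure of C4 onto C9, and it expected one saddle point with nothing in between.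

Two conventions are needed for the path: what follows is electronic energy at B3LYP-D3(BJ)/def2-SVP in the gas phase wherever nothing else is named, with each barrier counted from the minimum at the reactant end of the path, and charges are IAO charges and bond orders are Wiberg bond orders in the IAO basis.

The quantity to watch along the path is the separation of the two carbons beside nitrogen. On the reactant side of the summit, 26% into the stretch of the path in which the bonds change, the electronic energy at B3LYP-D3(BJ)/def2-SVP in the gas phase stands at 96.7 kcal/mol above the minimum at the reactant end of the path; C4-C9 is 1.93 Å long (bond order 0.32). The summit itself can be located on the same scale: the transition state lies at 38% of the stretch of the path in which the bonds change. Regarding position, the blind forecast that the transition state would be late does not hold: judged by how far the bond changes have come, the transition state is early.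

At the top of the profile the calculation gives a barrier in electronic energy above the minimum at the reactant end of the path at B3LYP-D3(BJ)/def2-SVP in the gas phase that comes to 97.2 kcal/mol. A single-point evaluation on the same geometries yields a barrier in electronic energy above the minimum at the reactant end of the path at ωB97M-V/def2-TZVP//B3LYP-D3(BJ)/def2-SVP in the gas phase that comes to 95.3 kcal/mol. On the height of the summit, the blind forecast of 68.0 kcal/mol for the barrier in electronic energy above the minimum at the reactant end of the path at B3LYP-D3(BJ)/def2-SVP in the gas phase was 29.2 kcal/mol too low.

What remains is the state of the new bond, and the energy, where the bond changes end. There, 100% into the stretch of the path in which the bonds change, the electronic energy at B3LYP-D3(BJ)/def2-SVP in the gas phase stands at 85.5 kcal/mol above the minimum at the reactant end of the path; C4-C9 is 1.51 Å long (bond order 0.86). The blind forecast that the path would run in one stage holds: the path runs in one stage.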